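Which bonds have to be made and broken in this step, and what barrier does it have?

Start from `C/[CH:9]=[N:7]/[C@:2](C)(O)[NH:1]C>>C[C@@H:9](/[N:7]=[C:2](/C)O)[NH:1]C`: the bond to make is N1-C9 and the bond to break is C2-N1. The class of this step gathers steps that start from one molecule, drawn from a public data set and recomputed at one level, in each of which, as here, a carbon-nitrogen bond forms, a carbon-nitrogen bond breaks, a carbon-nitrogen single bond becomes a double bond and a carbon-nitrogen double bond becomes a single bond. For the class it counts which bonds change and which of them share an atom, nothing else in the molecule; no member has more than 10 non-hydrogen atoms.

Now look at the reactant, an open-chain molecule in which C2 is a stereocentre carrying four different groups: a methyl group, a hydroxyl group, N1 and N7. N1 bears a hydrogen and a methyl group. N7 has no hydrogen; it is joined to C2 by a single bond and to C9 by a double bond, and C9 carries a methyl group and one hydrogen. In the step, C9-N7 drops to a single bond and C2-N7 rises to a double bond. The two bonds that change their order share N7, and the bond made and the bond broken share N1. At the saddle point, N1, C2, N7 and C9 form a ring of four atoms. In the product, C9 is the stereocentre, bearing a methyl group, a hydrogen, N1 and N7, and C2 bears a methyl group, a hydroxyl group and N7.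

The two barriers are taken from the minimum at the reactant end of the path; one level serves throughout, B3LYP-D3(BJ)/def2-SVP in the gas phase, for geometries and harmonic frequencies too; in this class one molecule passes through the saddle point. To the electronic barrier is added the change in zero-point energy, the energy that a molecule's vibrations keep even at absolute zero. This step's barrier: 51.1 kcal/mol in electronic energy, 50.0 kcal/mol with zero-point energy; the correction is -1.1 kcal/mol. 99 steps counted for the class: a median correction of -1.6 kcal/mol, four in five between -2.5 kcal/mol and -0.8 kcal/mol; this step's correction lies inside that range. On a further step of the class take 1.6 kcal/mol off the electronic barrier and keep a margin of 0.9 kcal/mol: that held in at least four of five counted steps. 51.1 kcal/mol less 1.6 kcal/mol leaves 49.5 kcal/mol; computed: 50.0 kcal/mol; the gap, 0.5 kcal/mol, lies inside the margin.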